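State how the step `CC[B:9](CC)[CH2:6][C:2](C(F)F)=[O:7]>>CC[B:9](CC)[O:7][C:2](C(F)F)=[CH2:6]` runs, bond by bond, and what it costs in energy.

Start from the groups. B9 carries two ethyl groups and is bonded to the methylene carbon C6. C6 is joined to the carbonyl carbon C2, and C2 bears the oxygen O7 and a difluoromethyl group. In the drawn product, B9 carries the two ethyl groups and sits on O7, while C2 bears the difluoromethyl group and is doubly bonded to C6, now a methylene end. As drawn, B9-O7 forms and B9-C6 breaks; in the same step C6-C2 rises to a double bond and C2-O7 drops to a single bond. As drawn, from left to right, this step is a 1,3-shift of boron from carbon to oxygen in an alpha-boryl ketone.

From these structures one would expect the empty orbital on B9 to accept a lone pair from O7. The forecaster pictured B9, C6, C2 and O7 as a ring in the transition state. The forecaster expected B9-O7 to change before B9-C6. It expected a single transition state, with the path running in one stage. The forecaster reasoned that the new boron-oxygen bond and the conjugated enol system would make the step exothermic, so it expected an early transition state. The forecaster judged the barrier by weighing that ring against the favourable boron-oxygen interaction and the polarizing difluoromethyl group.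

Now the calculation, from the reactant end. Unless the sentence names something else, read every energy as electronic energy at B3LYP-D3(BJ)/def2-SVP in the gas phase and every barrier as measured from the minimum at the reactant end of the path. By bond order is meant the Wiberg bond order in the IAO basis, by charge the IAO charge. On the climb, the bonds to look at are B9-O7 and B9-C6: 26% of the way along the stretch of the path in which the bonds change, the electronic energy at B3LYP-D3(BJ)/def2-SVP in the gas phase lies 10.6 kcal/mol above the minimum at the reactant end of the path; B9-O7 measures 1.83 Å (bond order 0.43), B9-C6 measures 1.68 Å (0.81).

Where does the transition state lie? 37% of the stretch of the path in which the bonds change lies before the transition state. The blind forecast that the transition state would be early does not hold: the two forming and breaking bonds have made 47% of their change in bond order at the transition state, on average: by that measure (under 40% early, over 60% late) it is central; where it lies on the way, in per cent of the stretch, is another measure.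

How high is it? The calculation gives an 11.0 kcal/mol barrier at ωB97M-V/def2-TZVP//B3LYP-D3(BJ)/def2-SVP in the gas phase, in electronic energy, above the minimum at the reactant end of the path. Beside it stands a 12.7 kcal/mol barrier at B3LYP-D3(BJ)/def2-SVP in the gas phase, in electronic energy, above the minimum at the reactant end of the path. The blind forecast of 16.0 kcal/mol for the barrier in electronic energy above the minimum at the reactant end of the path at B3LYP-D3(BJ)/def2-SVP in the gas phase was 3.3 kcal/mol too high.

Do the two bonds change in one go or one after the other? B9-O7 is half changed at 33% of the stretch of the path in which the bonds change, and B9-C6 is half changed at 40% of that stretch. At the transition state, B9-O7 is further along than B9-C6. On the sequence of these two bonds, the blind forecast that B9-O7 would change before B9-C6 along the path has the numbers leaning in its favour: they put B9-O7 ahead, though not by enough on every measure for a firm call. As for the shape of the path, the forecast that the path would run in one stage holds: the path runs in one stage.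

Then B9-O7 and B9-C6 again: 75% of the way along the stretch of the path in which the bonds change, the electronic energy at B3LYP-D3(BJ)/def2-SVP in the gas phase lies 7.4 kcal/mol below the minimum at the reactant end of the path; B9-O7 measures 1.41 Å (bond order 0.99), B9-C6 measures 2.67 Å (0.04). From the point at 75% of that stretch the energy has 10.8 kcal/mol yet to fall to the minimum at the product end of the path. The step has a -18.2 kcal/mol reaction energy at B3LYP-D3(BJ)/def2-SVP in the gas phase, in electronic energy, between the minima at the two ends of the path.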